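Student: Can you take me through `CC[CH:3]=[N+:5]=[N-:4].CS[C:2]#[C:9]C>>CC[C@H:3]1[N:5]=[N:4][C:9](C)=[C:2]1SC` from one end to the other?

Tutor: Gladly, and let us go slowly, starting with the bonds. Two new bonds have to be made, C3-C2 and N4-C9. In the drawing, no bond is lost entirely: C3-N5 drops to a single bond, and C2-C9 drops to a double bond. N5-N4 is drawn double on both sides.

Now look at the two molecules. In the left-hand one, C3 carries an ethyl group and one hydrogen and is tied to N5, which bears the formal plus charge, while N4 stands at the end of the chain with the formal minus charge. In the right-hand one, C2 carries the methylthio group, C9 carries a methyl group, and these two carbons share a triple bond. The drawn product is a ring of five atoms. Read it round: C3 is singly bonded to N5, N5 doubly to N4, N4 singly to C9, C9 doubly to C2, and C2 singly back to C3. The substituents stay where they were, and the formal charges are gone.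

As drawn, from left to right, this step is a 1,3-dipolar cycloaddition of a diazo compound to an alkyne.

Now for the path itself. We follow it from the reactant end to the product end, and at each point we keep our eyes on the same two pairs of atoms. For the numbers, here the level is B3LYP-D3(BJ)/def2-SVP in the gas phase, energies are told in electronic energy and a barrier is measured from the complex of the two partners, save where something else is named. Bond orders are Wiberg bond orders in the IAO basis. The path runs in one stage.

Take C3-C2 and N4-C9 now. 3% into the stretch of the path in which the bonds change, the electronic energy at B3LYP-D3(BJ)/def2-SVP in the gas phase stands at 9.5 kcal/mol above the complex of the two partners; C3-C2 is 2.64 Å long (bond order 0.06), N4-C9 is 2.63 Å long (0.06).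

Where does the transition state lie? The transition state is reached at 32% of the stretch of the path in which the bonds change.

How far have the two forming bonds come at that point? The two forming bonds have made 25% of their change in bond order at the transition state, on average: by that measure (under 40% early, over 60% late) it is early; where it lies on the way, in per cent of the stretch, is another measure.

How high is that transition state? Its height comes out as a 15.5 kcal/mol barrier above the complex of the two partners, in electronic energy at B3LYP-D3(BJ)/def2-SVP in the gas phase. Beside it stands a 17.3 kcal/mol barrier above the complex of the two partners, in electronic energy at ωB97M-V/def2-TZVP//B3LYP-D3(BJ)/def2-SVP in the gas phase.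

Return now to C3-C2 and N4-C9. 51% into the stretch of the path in which the bonds change, the electronic energy at B3LYP-D3(BJ)/def2-SVP in the gas phase stands at 9.7 kcal/mol above the complex of the two partners; C3-C2 is 2.06 Å long (bond order 0.56), N4-C9 is 2.10 Å long (0.48). At 51% of that stretch the path is not yet at its end: the energy there lies 60.3 kcal/mol above the minimum at the product end of the path. The calculation gives a -50.6 kcal/mol reaction energy between the minima at the two ends of the path, in electronic energy at B3LYP-D3(BJ)/def2-SVP in the gas phase.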